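`[N:3]1(C(C)=O)[CH2:6][CH2:4][N:5]([CH2:2][CH2:1]1)c1scc(n1)-c1c(ccc(c1)C(F)(F)F)F`

The molecule holds a piperazine ring, a thiazole ring and a benzene ring, joined in a row by single bonds. The piperazine nitrogen N5 is bonded to the thiazole carbon that lies between the ring nitrogen and the ring sulfur, and the thiazole is bonded in turn to the benzene ring, which bears a fluorine atom and a trifluoromethyl group. The opposite piperazine nitrogen, N3, carries an acetyl group.

`[N:3]1(C(C)=O)[CH2:6][CH2:4][N:5]([CH2:2][CH2:1]1)c1scc(n1)-c1c(ccc(c1)C(F)(F)F)F`

The moving part, C6-C4-N5-C2-C1-N3, takes in every atom of the piperazine ring, and the bond from N3 back to C6 closes it. The motion is a piperazine ring passing out of its chair. From the chair the ring moves to a twist-boat. OrbMol v2 (a neural network potential) provided geometries and energies.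

The forecaster took a carbocyclic ring of the same size as its baseline and asked how the nitrogens and their substituents would alter the barrier and the twist-boat energy. It reasoned that the acetyl group drew the lone pair of N3 into the carbonyl, leaving that atom almost flat, and that the thiazole drew on N5 through the carbon flanked by nitrogen and sulfur, flattening it strongly, though less than N3. In its view, flat nitrogens lacked axial hydrogens, which removed some eclipsing and transannular contacts in the boat-like forms, and they also softened the torsions about the ring bonds at N3 and N5, both effects pointing to a modestly lower barrier and twist-boat energy. Against this, it weighed the pull of the amide plane and the thiazole to stay conjugated with their nitrogens, as twisting the ring pyramidalised them a little. It also noted that the planar substituents pressed on the methylenes C1, C6, C2 and C4, a strain only partly relieved in the twist form. The fluorinated aryl ring seemed too remote to do anything beyond a negligible long-range electrostatic effect. The forecaster therefore settled on a barrier slightly below the carbocyclic value and a twist-boat lying somewhat above the chair.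

Gas-phase electronic energy is meant, counted from the starting form. The ring passes through a saddle point 6.8 kcal/mol above the start. One starting conformer lies behind the barrier. For the barrier the guess stood at 9.5 kcal/mol, 2.7 kcal/mol too high. Counted from the start, the final form is 4.2 kcal/mol higher. On end minus start the forecaster offered 4.5 kcal/mol, which is 0.3 kcal/mol too high. The final form sits behind a return barrier of 2.6 kcal/mol. The potential mimics ωB97M-V/def2-TZVPD. The geometry along the path comes next, first for the whole ring and then for each nitrogen. The ring's puckering amplitude is 0.55 Å in the chair, 0.58 Å at the top and 0.75 Å in the twist-boat. At the top the total of the bond angles around N3 comes to 360°; it is about 360° in the chair and about 360° in the twist-boat. The angle sum at N5 reads 344° at the top, against about 350° in the chair and about 345° in the twist-boat. The other chair lies beyond this step and was not computed.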